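A: Take the groups on the reacting atoms in `CC(C)C/[CH:5]=[CH:8]/[O:1][CH2:2]/[CH:4]=[CH:7]/C>>CC(C)C[C@H:5]([C@@H:7](C)[CH:4]=[CH2:2])[CH:8]=[O:1]`: an isobutyl group sits on C5, a methyl group sits on C7, and C8, C4 and C2 carry hydrogens alone.

B: What links the two ends of that molecule?

A: O1 does. It is bonded to C8 of the C5-C8 double bond and to the methylene carbon C2, and C2 is attached to C4 of the C4-C7 double bond. This is an allyl vinyl ether, with both double bonds drawn trans.

B: So how does the chain read?

A: C5, C8, O1, C2, C4, C7. That makes six atoms in a row, a double bond at each end and the single bond O1-C2 in the middle.

B: What does the product side demand of that chain?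

A: Reactant and product hold the same atoms, so the step is an isomerisation. In the product C5 is bonded to C7, so C5-C7 forms. O1 has no bond to C2 there, so O1-C2 breaks.

B: And the double bonds?

A: They shift by one position along the chain. O1 and C8 end up as a formyl group on C5, and C2 and C4 end up as a vinyl group on C7.

B: What becomes of the isobutyl and methyl groups?

A: They keep their places, the isobutyl group on C5 and the methyl group on C7. These two carbons are neighbouring stereocentres in `C=C[C@H](C)[C@H](C=O)CC(C)C`, each with one hydrogen.

B: And the saddle point between the two structures?

A: There the reacting atoms O1, C2, C4, C7, C5 and C8 form a ring of six atoms, a chair.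

B: How high is it?

A: No structure was relaxed in a solvent: each number there rests on single points at the gas-phase geometries and is set against the gas phase; energies are electronic, at B3LYP-D3(BJ)/def2-SVP, the barrier counted from the minimum at the reactant end of the path; 0.5 kcal/mol or less counts as about the same.

B: And for this rearrangement?

A: The calculation finds a barrier of 25.2 kcal/mol in the gas phase.

B: The conductor-like model lowers the barrier by 1.4 kcal/mol in acetonitrile and lowers it by 0.7 kcal/mol in toluene.

A: SMD lowers the barrier by 0.7 kcal/mol in acetonitrile and lowers it by 0.1 kcal/mol in toluene: the second counts as about the same as in the gas phase.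

B: For acetonitrile SMD leaves the barrier 0.7 kcal/mol above the conductor-like model's, the larger of the two gaps between the models.

A: Charges are IAO charges.

B: The labelled atoms are O1, C2, C4, C7, C5 and C8, the six atoms of the chain as drawn: C5-C7 forms, O1-C2 breaks, C8-O1 rises to a double bond, C2-C4 rises to a double bond, C5-C8 drops to a single bond and C4-C7 drops to a single bond.

A: Signs aside, the labelled atoms bear 0.19 e more charge at the transition state than at the reactant end of the path.

B: In every 100 steps computed alike whose labelled atoms bear over 0.10 e more charge, signs aside, at the transition state, acetonitrile in the conductor-like model lowers the barrier in 64, raises it in 16 and leaves it about the same in 20: this step belongs to the 64 with the lower barrier; in SMD acetonitrile lowers this step's barrier.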